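`CO[C:1](=[CH2:5])[O:2][CH2:7][C:6]#[C:3]c1cccc(C(F)(F)F)c1`

What stays the same comes first, and that is the whole reacting frame. In both reactions C1 carries a methoxy group, O2 and a double bond to the methylene end C5; O2 leads on to the methylene carbon C7, and C7 to C6, which is joined by a triple bond to C3. The 3-(trifluoromethyl)phenyl member reacts as `CO[C:1](=[CH2:5])[O:2][CH2:7][C:6]#[C:3]c1cccc(C(F)(F)F)c1>>CO[C:1]([CH2:5][C:3](c1cccc(C(F)(F)F)c1)=[C:6]=[CH2:7])=[O:2]`, and the benzyl member starts from `[CH2:5]=[C:1](OC)[O:2][CH2:7][C:6]#[C:3]Cc1ccccc1`. Reading the drawings, C5-C3 forms and O2-C7 breaks in the same step, while C1-O2 and C6-C7 rise to double bonds, C3-C6 drops from a triple to a double bond and C5-C1 drops to a single bond. The reacting atoms form a ring of six atoms at the transition state.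

Only the group on C3 differs: 3-(trifluoromethyl)phenyl in one reaction, benzyl in the other. C3 is an atom that gains a bond, the new one to C5. The varied group sits directly on it. What has to be known? Does this one group move the barrier at all, and by how much? And if it does, where in the transition state does the difference appear: in the forming bond at C3, in the breaking bond on the other side of the ring, or in both?

A barrier needs its terms fixed: unless the sentence names something else, read every energy as electronic energy at ωB97M-V/def2-TZVP on geometries from B3LYP-D3(BJ)/def2-SVP in the gas phase and every barrier as measured from the minimum at the reactant end of the path. In the calculation, going from the benzyl member to the 3-(trifluoromethyl)phenyl member raises the barrier in electronic energy above the minimum at the reactant end of the path at ωB97M-V/def2-TZVP//B3LYP-D3(BJ)/def2-SVP in the gas phase by 1.3 kcal/mol, from 21.9 kcal/mol to 23.2 kcal/mol.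

The transition states have to be inspected next, bond by bond. Begin at the atom that carries the group. How long is the forming bond C5-C3 in each? C5-C3 at the transition state of the 3-(trifluoromethyl)phenyl member, 2.25 Å, is shorter than that bond at the transition state of the benzyl member, 2.30 Å. A distance alone leaves open how much of the bond exists. For that second measure, bond orders are Wiberg bond orders in the IAO basis, at B3LYP-D3(BJ)/def2-SVP. How much of its change has C5-C3 made? The share of its change in bond order that C5-C3 has made at the transition state of the benzyl member, 28%, and that at the transition state of the 3-(trifluoromethyl)phenyl member, 32%, are about the same.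

Now the bond that breaks, away from the group. What is the distance across O2-C7? O2-C7 at the transition state of the benzyl member, 1.75 Å, is longer than that bond at the transition state of the 3-(trifluoromethyl)phenyl member, 1.68 Å. And its share of the change in bond order? The share of its change in bond order that O2-C7 has made at the transition state of the 3-(trifluoromethyl)phenyl member, 33%, is smaller than that at the transition state of the benzyl member, 39%.

Within the 3-(trifluoromethyl)phenyl member, how do the forming and the breaking bond stand against each other? At the transition state of the 3-(trifluoromethyl)phenyl member, O2-C7 and C5-C3 are about equally far along. Where does the saddle point lie along the path? The transition state is early in both members. And where does the step end? The reaction energy in electronic energy between the minima at the two ends of the path at ωB97M-V/def2-TZVP//B3LYP-D3(BJ)/def2-SVP in the gas phase for the benzyl member, -41.1 kcal/mol, and that for the 3-(trifluoromethyl)phenyl member, -41.2 kcal/mol, are about the same.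

Does the O2-C7 distance at the transition state go along with the barrier?

In this pair the lower barrier in electronic energy above the minimum at the reactant end of the path at ωB97M-V/def2-TZVP//B3LYP-D3(BJ)/def2-SVP in the gas phase goes with the longer O2-C7 distance at the transition state.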